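The reacting atoms sit in two neutral molecules: a selenium atom in a methyl aryl selenide, whose benzene ring has a methoxy group para to that selenium, and the peroxy group of peracetic acid, which stands next to a carbonyl carbon. The step as drawn is `COc1ccc([Se:1]C)cc1.C[C:5](=[O:3])[O:6][OH:7]>>COc1ccc([Se@@:1](C)=[O:7])cc1.C[C:5]([OH:3])=[O:6]`. The step drawn here, read from left to right, is an oxidation of a selenide to the selenoxide by a peracid.

Left of the arrow stand the selenide, with Se1 as its reacting atom, and peracetic acid, in which C5 carries the doubly bonded O3 and the singly bonded O6, while O6 is joined to O7 and O7 bears H7. Right of the arrow stand the selenoxide, in which O7 is drawn doubly bonded to Se1, and acetic acid, in which the former H7 is bonded to O3. The new bonds are Se1-O7 and H7-O3. The bonds that are gone are O7-H7 and O7-O6. In the drawing, C5-O3 drops to a single bond and O6-C5 rises to a double bond. O3 is the hydroxyl oxygen of the acetic acid, and O6 is its carbonyl oxygen. Se1 in the selenoxide carries a stereo mark in the drawing, and Se1 in the selenide carries none. No atom on either side is drawn with a formal charge.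

For both reaction energies the reactant side's energy is taken off the product side's: a difference between the separate, relaxed molecules of the two sides; the class is one in which two molecules become two others; a single level serves throughout, B3LYP-D3(BJ)/def2-SVP in the gas phase, for geometries and harmonic frequencies too. This step has an electronic reaction energy of -25.8 kcal/mol; with zero-point energy it stands at -26.2 kcal/mol: a correction of -0.4 kcal/mol. The correction is a change in zero-point energy, the energy that every vibration keeps even at absolute zero: the product side's less the reactant side's. Over all 2,071 computed steps in which two molecules become two others, whatever their class, none larger than 23 non-hydrogen atoms, the correction has a median of +1.2 kcal/mol, and four in five lie between -0.2 kcal/mol and +1.8 kcal/mol; for a step whose class is not counted, that gives: electronic reaction energy plus 1.2 kcal/mol, margin 1.4 kcal/mol. A step run backwards has the opposite correction, though, so that estimate holds only for steps like those counted. Narrowed to this class (36 counted steps) the median correction is -0.3 kcal/mol and four in five fall between -0.5 kcal/mol and -0.1 kcal/mol; this step lies inside that range. The finer rule puts the reaction energy with zero-point energy of a further step of the class at its electronic reaction energy less 0.3 kcal/mol, margin 0.2 kcal/mol (how far that range reaches from its median); such a margin covers the correction alone and says nothing of how accurate either reaction energy is. For this step the count of molecules alone leads to -24.6 kcal/mol, the calculation to -26.2 kcal/mol: a gap of 1.6 kcal/mol, outside the count's margin of 1.4 kcal/mol. By the class's rule the estimate is -25.8 kcal/mol less 0.3 kcal/mol, or -26.1 kcal/mol: a gap of 0.1 kcal/mol to the computed -26.2 kcal/mol, inside that rule's margin of 0.2 kcal/mol; of the two the class's rule lands nearer.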